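Question: for the step `FC(F)[CH2:3][OH:9].FC(F)(F)[C:8](c1ccoc1)=[O:6]>>FC(F)[CH:3]=[O:9].FC(F)(F)[C@@H:8](c1ccoc1)[OH:6]`, which bonds change, where along the path does the transition state lie, and how high is the barrier?

Answer: C3 carries a difluoromethyl group, the hydroxyl oxygen O9 and the hydrogen H3, and O9 carries H9. C8 carries a trifluoromethyl group, a furan ring and the carbonyl oxygen O6. The step drawn here, read from left to right, is an uncatalysed transfer of two hydrogens from an alcohol to a carbonyl group. As drawn, H3 moves from C3 to C8 and H9 moves from O9 to O6. H3-C8 and H9-O6 form, while H3-C3 and O9-H9 break. C3-O9 rises to a double bond and C8-O6 drops to a single bond.

The forecaster reasoned that the difluoromethyl group would make C3 reluctant to give up H3 as a hydride. It reasoned that the trifluoromethyl group would make C8 strongly electrophilic and, mistakenly, that it would make O6 a good proton acceptor, when the group in fact makes O6 less basic. The forecaster expected a heavy price for the cyclic arrangement and for moving a hydride with no polarizing metal. It expected H9 to have a head start through its contact with O6 in the complex. The forecaster concluded that H9-O6 would change before O9-H9, and it pictured a path in two stages through its single transition state. The forecaster judged the overall change close to balanced, so it expected the transition state to sit near the middle of the path.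

Unless something else is named, barriers are counted from the complex of the two partners and given in electronic energy, in the gas phase, at B3LYP-D3(BJ)/def2-SVP. By bond order is meant the Wiberg bond order in the IAO basis, by charge the IAO charge.

Where does the transition state lie? The transition state is reached at 48% of the stretch of the path in which the bonds change. Look at H3 and H9 there: at 48% of the stretch of the path in which the bonds change, the electronic energy at B3LYP-D3(BJ)/def2-SVP in the gas phase is 32.9 kcal/mol above the complex of the two partners, with H3-C8 at 1.36 Å (bond order 0.43), H9-O6 at 1.14 Å (0.49), H3-C3 at 1.33 Å (0.47), O9-H9 at 1.25 Å (0.37). On the place of the saddle point, the blind forecast that the transition state would be central holds: the four forming and breaking bonds have made 53% of their change in bond order at the transition state, on average: by that measure (under 40% early, over 60% late) it is central; where it lies on the way, in per cent of the stretch, is another measure.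

Do the bonds change together or one after the other? Along the path H9-O6 and H3-C8 change together. Around H9, at the transition state, H9-O6 and O9-H9 are about equally far along. Concerning the sequence, the blind forecast that H9-O6 would change before O9-H9 along the path stays open: the calculation does not settle it. As for the shape of the path, the forecast that the path would run in two stages does not hold: the path runs in one stage.

How high is the barrier? The calculation gives a barrier of 39.0 kcal/mol in electronic energy above the complex of the two partners at ωB97M-V/def2-TZVP//B3LYP-D3(BJ)/def2-SVP in the gas phase. The path itself has a barrier of 32.9 kcal/mol in electronic energy above the complex of the two partners at B3LYP-D3(BJ)/def2-SVP in the gas phase. The blind forecast of 35.0 kcal/mol for the barrier in electronic energy above the complex of the two partners at B3LYP-D3(BJ)/def2-SVP in the gas phase turned out 2.1 kcal/mol too high.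

Then look at H3-C3 and O9-H9 once more: at 99% of the stretch of the path in which the bonds change, the electronic energy at B3LYP-D3(BJ)/def2-SVP in the gas phase is 19.1 kcal/mol above the complex of the two partners, with H3-C8 at 1.11 Å (bond order 0.83), H9-O6 at 0.98 Å (0.79), H3-C3 at 1.81 Å (0.07), O9-H9 at 1.77 Å (0.08). The point at 99% of that stretch is not the path's end: its energy stands 9.9 kcal/mol above the minimum at the product end of the path. The step has a reaction energy that comes to 9.2 kcal/mol in electronic energy between the minima at the two ends of the path at B3LYP-D3(BJ)/def2-SVP in the gas phase. At this level and between these minima, the step is more uphill than the forecaster's guess of an overall change close to balanced.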